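I look at the groups on the reacting atoms in `[CH:8](C[C@@H]1C(=O)C=C2OCO[C@]2(C1)[C@H](Cc1ccc(OC)nc1)C)=[CH2:9].c1(F)ccc([C:2]#[N+:1][O-:7])cc1>>c1cc(ccc1[C:2]1=[N:1][O:7][C@H:8](C[C@H]2C[C@]3(C(=CC2=O)OCO3)[C@@H](C)Cc2ccc(OC)nc2)[CH2:9]1)F`. C9 is a bare methylene end. C8 carries one hydrogen and a methylene link to the ring that holds the ketone. C2 bears the fluorophenyl ring and is triply bonded to N1. N1 carries the positive formal charge and O7 the negative one. I commit to the bonds: C9-C2 forms and C8-O7 forms. C9-C8 drops to a single bond, and C2-N1 drops to a double bond.

As drawn, the step is a cycloaddition of a nitrile oxide to a terminal alkene.

The forecaster was given the drawings, the bonds that change, the method and the questions, but no number. The forecaster reasoned that C9-C2 should be the shorter of the two new contacts at the transition state. It reasoned that the dipole carbon C2 holds the largest orbital coefficient and that C9 is the unhindered end. The forecaster expected C8-O7 to stay longer because oxygen is a tighter, less diffuse partner and C8 carries the substituent. The forecaster expected the bending of the nitrile oxide away from linearity to cost real energy. It reasoned that the partners would lose part of their contact on reaching the transition state and that this would raise the barrier. Both geometries and energies were computed with OrbMol v2, which is a neural network potential. The potential mimics ωB97M-V with def2-TZVPD. A small network taught on similar steps at the potential's target DFT level corrected both geometries and energies.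

I turn to the transition state. Charges and Wiberg bond orders come from GFN2-xTB. The optimised saddle point shows lengths of 2.18 Å for C9-C2 and 2.29 Å for C8-O7. The forecast of 2.21 Å for C9-C2 ended up 0.03 Å too long. For the oxygen side, the guess of 2.40 Å for C8-O7 came out 0.11 Å too long. What do the bond orders say about the new contacts? I read a C9-C2 bond order of 0.26 and a C8-O7 bond order of 0.18. Next I read a C9-C8 bond order of 1.69, a C2-N1 bond order of 2.05 and an N1-O7 bond order of 1.39. Which way does charge flow between the partners? The substrate has given up electron density at the saddle point, and the fluorophenyl nitrile oxide has taken up electron density at the saddle point.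

Now the other picture. The new ring has C9-C2 measuring 1.50 Å at the path's end and C8-O7 measuring 1.45 Å in the path's last minimum.

How high is the climb? Gas-phase electronic energy is meant, counted from the partners' complex. I write down a barrier of 16.6 kcal/mol for this step. The blind forecast of 14.5 kcal/mol for the barrier was 2.1 kcal/mol too low. Where does the step finish? The computation gives an energy change of -44.7 kcal/mol between the path's two minima. Only one starting arrangement and conformer of the partners was followed.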